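Question: for the addition of `C=C[C:4]#[N+:9][O-:6]` to `C[N:7](C)/[CH:3]=[CH:5]/C=O`, how high is the barrier, how long are the two forming bonds at the transition state, and where on the path does that transition state lie?

The forecaster could see the drawn structures, the list of bonds that change, the level and the medium; it could see no energy, no length and no bond order from the calculation. To fix the names, partner A is `C=C[C:4]#[N+:9][O-:6]`, which bears C4, O6 and N9, and partner B is `C[N:7](C)/[CH:3]=[CH:5]/C=O`, which bears C3, C5 and N7. As drawn, the whole change is `C=C[C:4]#[N+:9][O-:6].C[N:7](C)/[CH:3]=[CH:5]/C=O>>C=C[C:4]1=[N:9][O:6][C@H:5](C=O)[C@H:3]1[N:7](C)C`. C4-C3 forms and O6-C5 forms, and the product `C=C[C:4]1=[N:9][O:6][C@H:5](C=O)[C@H:3]1[N:7](C)C` holds a five-membered ring. C3 carries the dimethylamino group through N7, C5 carries the aldehyde group, and C4 carries the vinyl group.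

The forecaster reasoned, mistakenly, that the lone pair on N7 would push electron density onto C3 and make that carbon the nucleophilic end of the double bond; in an enamine the nucleophilic end is the carbon further from the nitrogen, here C5. It reasoned that the aldehyde group on C5 would pull density away and keep the alkene polarised. The forecaster pictured C4 as the electrophilic end of the nitrile oxide. It thought that the vinyl group would not change that polarity. The forecaster concluded that the main interaction would run from C3 to C4, so that C4-C3 should be the tighter contact at the transition state and O6-C5 should stay the longer one. On the energy, the forecaster argued that this pairing of the two molecules should ease the addition. It thought that conjugation of the vinyl group and the s-cis arrangement would add some cost. With both new bonds only partly made and a strong release of energy expected on ring closure, the forecaster judged that the transition state would lie early.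

Now the calculation, beginning with geometry. The optimised saddle point has a single imaginary frequency of 475i cm-1, and the path runs in one stage. Along the carbon-carbon contact it shows a C4-C3 distance of 2.01 Å at the transition state, to be set beside a C4-C3 distance of 1.52 Å at the product end of the path. The blind forecast of 2.15 Å for C4-C3 at the transition state came out 0.14 Å too long, which counts as a hit. The oxygen end of partner A stands at an O6-C5 distance of 2.31 Å, against an O6-C5 distance of 1.43 Å at the product end of the path. For this second length, the blind forecast of 2.55 Å for O6-C5 at the transition state came out 0.24 Å too long.

The next thing to ask is what the approach costs. One convention applies to the energies: barriers are counted from the separated molecules; unless something else is named they are given in electronic energy, in the gas phase, at ωB97M-V/def2-TZVP//B3LYP-D3(BJ)/def2-SVP. At the level of the geometry, the two molecules have to be bent out of their relaxed shapes, and the 25.5 kcal/mol of electronic energy to distort partner A, the 10.6 kcal/mol of electronic energy to distort partner B and the electronic interaction energy of -19.1 kcal/mol between them add up to the barrier of 17.0 kcal/mol in electronic energy above the separated molecules at B3LYP-D3(BJ)/def2-SVP in the gas phase. The reaction as a whole has a reaction energy in electronic energy between the separate, relaxed molecules of the two sides at ωB97M-V/def2-TZVP//B3LYP-D3(BJ)/def2-SVP in the gas phase that comes to -36.8 kcal/mol. The climb to the saddle point comes out as a barrier of 21.1 kcal/mol in electronic energy above the separated molecules at ωB97M-V/def2-TZVP//B3LYP-D3(BJ)/def2-SVP in the gas phase. On that height, the blind forecast of 9.0 kcal/mol for the barrier in electronic energy above the separated molecules at ωB97M-V/def2-TZVP//B3LYP-D3(BJ)/def2-SVP in the gas phase came out 12.1 kcal/mol too low.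

There remains the place of the saddle point on the path, which is read from bond orders; charges are IAO charges and bond orders are Wiberg bond orders in the IAO basis, at B3LYP-D3(BJ)/def2-SVP. In these terms, C4-C3 has made 43% of its change in bond order at the transition state, and O6-C5 has made 24% of its change in bond order. On average the two forming bonds stand at 33% of their change in bond order. The blind forecast that the transition state would be early holds: the transition state is early.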